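`COC[c:1]1[n:3][n:6][n:4](C)[n:9]1`

The ring carbon C1 carries a methoxymethyl group, and the ring nitrogen N4 carries a methyl group. N9 stands between these two atoms, while N3 and N6 complete the other side of the five-membered ring. The step as drawn is `COC[c:1]1[n:3][n:6][n:4](C)[n:9]1>>COC[C:1]#[N+:9][N-:4]C.[N:3]#[N:6]`. As drawn, from left to right, this step is a loss of dinitrogen from a 2,5-disubstituted tetrazole to a nitrile imine. The bonds C1-N3 and N4-N6 break, N3 and N6 leave as dinitrogen, and the chain of C1, N9 and N4 remains in the second product.

The forecaster reasoned that the ring would be a well-stabilized closed shell. It expected both breaking bonds to be fairly strong. The forecaster assumed that the methoxymethyl group would give the change at C1 no real help. It expected the methyl group to act as a spectator. The forecaster inferred its barrier from these points. For the overall energy, the forecaster reasoned that dinitrogen would be very stable. It expected the nitrile imine to be a high-energy dipole with no conjugating substituent. It also expected the stabilization of the ring to be lost. The forecaster concluded that the balance would leave the fragmentation uphill.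

One saddle point can be quoted as several barriers, and the discussion here keeps them apart. Barriers are counted from the reactant at its lowest located minimum; unless something else is named they are given in electronic energy, in the gas phase, at ωB97M-V/def2-TZVP//B3LYP-D3(BJ)/def2-SVP. The starting figure for this step is a barrier in electronic energy above the reactant at its lowest located minimum at ωB97M-V/def2-TZVP//B3LYP-D3(BJ)/def2-SVP in the gas phase that comes to 50.5 kcal/mol. For this electronic climb, the blind forecast of 41.0 kcal/mol for the barrier in electronic energy above the reactant at its lowest located minimum at ωB97M-V/def2-TZVP//B3LYP-D3(BJ)/def2-SVP in the gas phase lies 9.5 kcal/mol under the calculated value.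

Zero-point energy is the first term to enter, and the calculation reaches a barrier in electronic energy with zero-point energy above the reactant at its lowest located minimum at ωB97M-V/def2-TZVP//B3LYP-D3(BJ)/def2-SVP in the gas phase that comes to 46.6 kcal/mol. Going from electronic energy to electronic energy with zero-point energy at B3LYP-D3(BJ)/def2-SVP in the gas phase lowers the barrier, counted from the reactant at its lowest located minimum, by 3.9 kcal/mol. The enthalpy of activation is the enthalpy difference between the saddle point and the reactant, which adds vibrational and thermal terms to the electronic energy. The next entry is a barrier in enthalpy above the reactant at its lowest located minimum at ωB97M-V/def2-TZVP//B3LYP-D3(BJ)/def2-SVP in the gas phase that comes to 47.3 kcal/mol. The harmonic treatment then yields a barrier in free energy (harmonic, 1 atm) above the reactant at its lowest located minimum at ωB97M-V/def2-TZVP//B3LYP-D3(BJ)/def2-SVP in the gas phase that comes to 45.9 kcal/mol. Handling the low modes after Grimme brings a barrier in free energy (low modes after Grimme, 1 atm) above the reactant at its lowest located minimum at ωB97M-V/def2-TZVP//B3LYP-D3(BJ)/def2-SVP in the gas phase that comes to 45.9 kcal/mol. A change of standard state brings a barrier in free energy (low modes after Grimme, 1 M) above the reactant at its lowest located minimum at ωB97M-V/def2-TZVP//B3LYP-D3(BJ)/def2-SVP in the gas phase that comes to 45.9 kcal/mol.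

The count may also start elsewhere, and the calculation records a barrier in electronic energy above the minimum at the reactant end of the path at ωB97M-V/def2-TZVP//B3LYP-D3(BJ)/def2-SVP in the gas phase that comes to 50.5 kcal/mol.

The step ends in products. The geometry level has a 22.7 kcal/mol reaction energy in electronic energy between the minima at the two ends of the path at B3LYP-D3(BJ)/def2-SVP in the gas phase. The single-point level has a 24.0 kcal/mol reaction energy in electronic energy between the minima at the two ends of the path at ωB97M-V/def2-TZVP//B3LYP-D3(BJ)/def2-SVP in the gas phase. The relaxed fragments have a 25.7 kcal/mol reaction energy in electronic energy between the separate, relaxed molecules of the two sides at ωB97M-V/def2-TZVP//B3LYP-D3(BJ)/def2-SVP in the gas phase. The blind forecast of 14.0 kcal/mol for the reaction energy in electronic energy between the separate, relaxed molecules of the two sides at ωB97M-V/def2-TZVP//B3LYP-D3(BJ)/def2-SVP in the gas phase lies 11.7 kcal/mol under the calculated value.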